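`[CH:1]#[N+:5][O-:7].[CH2:8]=[O:9]>>[CH:1]1=[N:5][O:7][CH2:8][O:9]1`

`[CH:1]#[N+:5][O-:7].FC(F)(F)[CH:8]=[O:9]>>FC(F)(F)[C@@H:8]1[O:7][N:5]=[CH:1][O:9]1`

The two reactions drawn here belong to one class: read from left to right, each is a 1,3-dipolar cycloaddition of a nitrile oxide to a carbonyl group.

Swap one hydrogen on C8 for a trifluoromethyl group and the hydrogen member becomes the trifluoromethyl member. That group sits directly on C8, a reacting atom that picks up a new bond. In both members the first partner is the parent nitrile oxide, with C1 carrying one hydrogen and triply bonded to N5, and N5 bonded to O7; N5 bears the positive charge and O7 the negative one. The carbonyl partner is formaldehyde in the hydrogen member and trifluoroacetaldehyde in the trifluoromethyl member, with C8 double-bonded to O9. Two new bonds form, C1-O9 and O7-C8, and no bond breaks as drawn. C1-N5 drops from triple to double, and O9-C8 drops to a single bond. Each product is a dioxazole, a five-membered ring running C1, N5, O7, C8, O9, with the double bond between C1 and N5; the trifluoromethyl member's product keeps its group on C8.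

Either member's barrier starts from the separated molecules; the numbers compared are electronic energies in the gas phase; which barrier is the lower is said only for gaps over 1.0 kcal/mol; one set of geometries, from B3LYP-D3(BJ)/def2-SVP, serves both levels.

At B3LYP-D3(BJ)/def2-SVP one finds a barrier of 11.7 kcal/mol for the hydrogen member and of 8.6 kcal/mol for the trifluoromethyl member; the trifluoromethyl member's is the lower by 3.1 kcal/mol.

At ωB97M-V/def2-TZVP, the hydrogen member has a barrier of 13.2 kcal/mol and the trifluoromethyl member one of 10.3 kcal/mol; between the two lies a gap of 2.9 kcal/mol, the trifluoromethyl member being the lower.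

The hydrogen member's barrier moves by +1.5 kcal/mol from B3LYP-D3(BJ)/def2-SVP to ωB97M-V/def2-TZVP, the trifluoromethyl member's by +1.7 kcal/mol: the gap (the trifluoromethyl member's barrier less the hydrogen member's) goes from -3.1 kcal/mol to -2.9 kcal/mol and so moves by 0.2 kcal/mol.

Among 38 counted pairs that 39 reactions of the class form, a barrier's move has a median size of 2.1 kcal/mol, a gap's move one of 0.2 kcal/mol, and eight of ten gaps move by no more than 0.6 kcal/mol; where the gap is called at B3LYP-D3(BJ)/def2-SVP, in 33 pairs, the order holds at ωB97M-V/def2-TZVP in 31, turns in none and is too close to call in 2; the count holds this pair too.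

As for a further pair of this class, carry the gap over from B3LYP-D3(BJ)/def2-SVP to ωB97M-V/def2-TZVP unchanged and allow 0.6 kcal/mol, which covers eight cases of ten; the barriers themselves move at least twice as far: 2.1 kcal/mol in the median against 0.2 kcal/mol; what is counted is how the change of level carries through a pair, not the error of either level.

This pair's gap moves by 0.2 kcal/mol, within the 0.6 kcal/mol that eight of ten keep; and the order stands: the lower barrier is the trifluoromethyl member's at B3LYP-D3(BJ)/def2-SVP and at ωB97M-V/def2-TZVP.

How often such an estimate holds was counted on some computed cases of the class; for further cases it may hold less often.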